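The reacting atoms of `C/[N:6]=[CH:5]/[O:4][c:9]1ccc(-c2ccccc2)cn1>>C[N:6]([CH:5]=[O:4])[c:9]1ccc(-c2ccccc2)cn1` carry a pyridine ring at one end and a methyl group at the other. On the left, C9 is the ring carbon bonded to the ring nitrogen, and the phenyl group stands across the six-membered ring from it, on the carbon para to C9. O4 links the ring to the rest of the chain: it joins C9 to C5, a carbon bearing one hydrogen. C5 is double-bonded to N6, and N6 carries the methyl group, so the chain reads C9, O4, C5, N6 from the ring outward. On the right, the same atoms are connected differently. N6 stands directly on the ring at C9 and has three carbon neighbours: C9, C5 and the methyl carbon. C5 keeps its hydrogen and ends in O4 as a formyl group, and O4 has no bond to the ring. Both sides hold the same atoms, so the arrow connects two isomers, and no second molecule takes part as drawn. C9 has the ring nitrogen and a ring carbon as neighbours on both sides, and its third neighbour is oxygen on the left and nitrogen on the right. The pyridine ring has thus moved from one end of the three-atom unit O4, C5, N6 to the other. The question left is how high the barrier on this path stands.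

Each number in a solvent rests on single points at the gas-phase geometries, in electronic energy at B3LYP-D3(BJ)/def2-SVP, and is set against the gas phase; the barrier is counted from the minimum at the reactant end of the path; up to 0.5 kcal/mol counts as about the same. The calculation gives a barrier of 39.9 kcal/mol in the gas phase for this rearrangement. Acetonitrile lowers the barrier by 2.4 kcal/mol in the conductor-like model and lowers it by 3.1 kcal/mol in SMD. Toluene lowers the barrier by 1.3 kcal/mol in the conductor-like model and lowers it by 1.8 kcal/mol in SMD. The phenyl group and the methyl group have the same neighbours on both sides of the arrow. In the conductor-like model the barrier comes out 1.1 kcal/mol lower in acetonitrile than in toluene. Charges are IAO charges. The labelled atoms are, as drawn, the ring carbon C9, the oxygen O4, the carbon C5 and the nitrogen N6; at them C9-N6 forms, C9-O4 breaks, O4-C5 rises to a double bond and C5-N6 drops to a single bond. Signs aside, the labelled atoms bear about as much charge at the transition state as at the reactant end of the path. In every 100 steps computed alike whose labelled atoms bear about as much charge, signs aside, at the transition state, acetonitrile in the conductor-like model lowers the barrier in 46, raises it in 18 and leaves it about the same in 36: this step belongs to the 46 with the lower barrier; in SMD acetonitrile lowers this step's barrier.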